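A methyl group sits on each of the two reacting carbons in `C[C:2]#[N+:8][S-:4].C[CH:6]=[O:9]>>C[C:2]1=[N:8][S:4][C@H:6](C)[O:9]1`: on C2 of `C[C:2]#[N+:8][S-:4]` and on C6 of `C[CH:6]=[O:9]`. C6 also bears a hydrogen atom and is joined to O9 by a double bond, which makes this partner an aldehyde, acetaldehyde. C2 bears its methyl group and is otherwise joined to N8 alone, by a triple bond. N8 stands between C2 and S4 and carries a positive formal charge and no substituent. S4 is a terminal atom with a negative formal charge, attached to N8 alone. O9 is terminal as well, attached to C6 alone. As drawn, from left to right, this step is a 1,3-dipolar cycloaddition of a nitrile sulfide to a carbonyl group.

The chain of C2, N8 and S4 reacts at its two ends, C2 and S4, and the carbonyl group reacts at both of its atoms, C6 and O9. The pairing can be read from the labels: the carbon end of the chain meets the carbonyl oxygen, and the sulfur end meets the carbonyl carbon. Two bonds form, C2-O9 and S4-C6. N8 takes part in neither new bond. As drawn, no bond breaks; the changes in the old bonds lie in C2-N8, a triple bond in the reactant and a double bond in the product, and in O9-C6, which drops to a single bond.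

The product `C[C:2]1=[N:8][S:4][C@H:6](C)[O:9]1` is a five-membered ring. Round this ring run C2, N8, S4, C6 and O9. The formal charges on N8 and S4 are gone, and the product is drawn with none. C2 now bears its methyl group, O9 and the double bond to N8. C6 now bears its methyl group, its hydrogen atom, S4 and O9: four different substituents, which make it a stereocentre, and the product is drawn as one configuration at that carbon. S4 and O9 are thus both attached to C6, and each of them is joined to one further ring atom, N8 and C2 respectively. The two methyl groups stay on C2 and C6 from start to finish of the step.

Energies are electronic, at B3LYP-D3(BJ)/def2-SVP in the gas phase, counted from the complex of the two partners; how far a bond has come means the share made of its change in Wiberg bond order between the path's two ends. 10.9 kcal/mol up to the saddle point, -24.6 kcal/mol from end to end of the path. The saddle point has C2-O9 at 1.97 Å (bond order 0.30) and S4-C6 at 2.54 Å (bond order 0.38). There the two forming bonds have come 34% of their way on the mean; in its class, 56 steps computed alike, the median is 32% and eight of ten lie between 29% and 34%: this step lies at the upper edge of that span, within a point of its end. Up to a reaction energy of -23.5 kcal/mol, their median, these steps make up the more downhill half, with saddle points at a median of 31%; the other half at 32%: within a point of each other: in this class the two halves do not part; this step is of the more downhill half. Its class beside two others computed alike, in the order of their median reaction energies; each gives that median and the median of how far the bonds have come at the saddle points: an epoxidation of an alkene by a peracid (the Prilezhaev reaction), 177 steps: -53.6 kcal/mol, 27%; this step's class, 56 steps: -23.5 kcal/mol, 32%; a Cope rearrangement, 509 steps: -2.0 kcal/mol, 49%. Within 3 points of the median of this step's class: there lie eight of ten or more of its steps, and so much a next step of the class has to allow for. On the same geometries the more reliable ωB97M-V/def2-TZVP puts this step's reaction energy about 7 kcal/mol lower than B3LYP-D3(BJ)/def2-SVP does, which would make it about -32 kcal/mol. At ωB97M-V/def2-TZVP the median reaction energy for this step's class would be about -36 kcal/mol in place of -23.5 kcal/mol.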